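Look with me at the open chain `C/[C:1](N)=[C:7](O)\[CH:6]=[CH:3]/O` and read off what sits where. C1 carries a methyl group and an amino group. C7, its neighbour, carries a hydroxyl group. Then comes C6 with a hydrogen atom only, and at the other end C3 with a hydroxyl group of its own. The chain is a diene, with C1 and C3 as its two ends. Now look at the product `C[C@@:1]1(N)[C@H:3](O)[CH:6]=[C:7]1O`. What has happened? C1-C3 forms, so a ring of four carbon atoms closes. C7-C1 drops to a single bond. C3-C6 drops to a single bond. C7-C6 rises to a double bond. C1 and C3 end as saturated ring carbons, and the reacting atoms at the transition state make up a ring of four.

What would you expect from the drawings alone? A forecaster who saw only the structures reasoned that nothing beyond this one closure happens, so that the path should run in a single continuous stage. It reasoned that the two ends would have to twist out of conjugation while the new bond is still giving little back. The forecaster argued that the amino group and the hydroxyl groups are conjugated through the open diene, and that this delocalization would be given up in the ring. The barrier should therefore lie above that of an unsubstituted diene closure, the forecaster thought. The forecaster judged the step to be endothermic, so the transition state should look like the ring.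

Now we walk along the path. Two conventions come beforehand. On the words for bonding: by bond order is meant the Wiberg bond order in the IAO basis, by charge the IAO charge. On the energies: what follows is electronic energy at B3LYP-D3(BJ)/def2-SVP in the gas phase wherever nothing else is named, with each barrier counted from the minimum at the reactant end of the path.

Where do the two chain ends stand at the start of the stretch? Watch the gap across the chain: 1% into the stretch of the path in which the bonds change, the electronic energy at B3LYP-D3(BJ)/def2-SVP in the gas phase stands at 29.4 kcal/mol above the minimum at the reactant end of the path; C1-C3 is 2.63 Å long (bond order 0.09). Keep your eye on that same pair of atoms, for that is where the ring is made.

How high is the top? The calculation gives a 46.3 kcal/mol barrier in electronic energy above the minimum at the reactant end of the path at B3LYP-D3(BJ)/def2-SVP in the gas phase. On the same geometries the second method gives a 48.3 kcal/mol barrier in electronic energy above the minimum at the reactant end of the path at ωB97M-V/def2-TZVP//B3LYP-D3(BJ)/def2-SVP in the gas phase. On the height: the blind forecast of 42.0 kcal/mol for the barrier in electronic energy above the minimum at the reactant end of the path at B3LYP-D3(BJ)/def2-SVP in the gas phase came out 4.3 kcal/mol too low.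

Where on the path is that top? The calculation places it like this: the transition state comes at 48% of the stretch of the path in which the bonds change. As for the new bond itself, C1-C3 reaches half of its change at 52% of that stretch. On the position: the blind forecast that the transition state would be late does not hold: judged by how far the bond changes have come, the transition state is central.

Now go on past the top to the far end of the stretch and look at the ring bond once again: 100% into the stretch of the path in which the bonds change, the electronic energy at B3LYP-D3(BJ)/def2-SVP in the gas phase stands at 24.1 kcal/mol above the minimum at the reactant end of the path; C1-C3 is 1.69 Å long (bond order 0.85).

One question is left, on the course of the path as a whole: the blind forecast that the path would run in one stage holds: the path has a single stage.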